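I write the step down: `COC(=O)[c:1]1[n:3][n:7][cH:10][n:4][n:8]1.c1csc([C:6]#[CH:2])c1>>COC(=O)[C@:1]12[N:3]=[N:7][C@H:10]([N:4]=[N:8]1)[CH:2]=[C:6]2c1cccs1`. Two bonds have to form, C1-C6 and C10-C2, and I see no bond that has to break. `COC(=O)[c:1]1[n:3][n:7][cH:10][n:4][n:8]1` has a six-membered ring with four nitrogens. The ester group stands on C1, and C10, across the ring, carries a hydrogen. In `[CH:2]#[C:6]c1cccs1`, C6 carries the thiophene ring and C2 carries a hydrogen. In the product, C1 and C10 are bridgeheads, linked by three bridges: N3-N7, N8-N4 and C6-C2. N3-N7 rises to a double bond. N8-N4 rises to a double bond. C6-C2 is triple on the left and double on the right. The step drawn here, read from left to right, is a Diels-Alder reaction of an azine with an alkyne.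

Now the open questions. How high is the saddle point of this step? Which number do I mean when I say barrier? How far does that number move with the kind of energy, and how far with the level on the same geometries?

I need a convention before any number: unless something else is named, barriers are counted from the separated molecules and given in electronic energy, in the gas phase, at ωB97M-V/def2-TZVP//B3LYP-D3(BJ)/def2-SVP. I begin with a barrier of 14.4 kcal/mol in electronic energy above the separated molecules at ωB97M-V/def2-TZVP//B3LYP-D3(BJ)/def2-SVP in the gas phase.

Now I go through the kinds of energy, one at a time. Zero-point energy is the vibrational energy that a molecule keeps even in its lowest vibrational state. With that term I have a barrier of 15.3 kcal/mol in electronic energy with zero-point energy above the separated molecules at ωB97M-V/def2-TZVP//B3LYP-D3(BJ)/def2-SVP in the gas phase. Enthalpy is my next stop, and there I note a barrier of 14.8 kcal/mol in enthalpy above the separated molecules at ωB97M-V/def2-TZVP//B3LYP-D3(BJ)/def2-SVP in the gas phase. Free energy comes next, and I write down a barrier of 29.8 kcal/mol in free energy (harmonic, 1 atm) above the separated molecules at ωB97M-V/def2-TZVP//B3LYP-D3(BJ)/def2-SVP in the gas phase. I check the same kind on the geometry's own level: going from electronic energy to free energy (harmonic, 1 atm) at B3LYP-D3(BJ)/def2-SVP in the gas phase raises the barrier, counted from the separated molecules, by 15.4 kcal/mol. Next I change the treatment of the low modes, and I have a barrier of 30.1 kcal/mol in free energy (low modes after Grimme, 1 atm) above the separated molecules at ωB97M-V/def2-TZVP//B3LYP-D3(BJ)/def2-SVP in the gas phase. Then I turn to the standard state, where I note a barrier of 27.9 kcal/mol in free energy (harmonic, 1 M) above the separated molecules at ωB97M-V/def2-TZVP//B3LYP-D3(BJ)/def2-SVP in the gas phase. Again I check the geometry's own level: going from electronic energy to free energy (harmonic, 1 M) at B3LYP-D3(BJ)/def2-SVP in the gas phase raises the barrier, counted from the separated molecules, by 13.5 kcal/mol. With both changes made, I arrive at a barrier of 28.2 kcal/mol in free energy (low modes after Grimme, 1 M) above the separated molecules at ωB97M-V/def2-TZVP//B3LYP-D3(BJ)/def2-SVP in the gas phase.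

Now I hold the geometries and vary the level. On the geometries optimised at B3LYP-D3(BJ)/def2-SVP, the saddle point's and those of the minima on both sides, the barrier in electronic energy above the separated molecules in the gas phase comes to 6.2 kcal/mol at B3LYP-D3(BJ)/def2-SVP, 16.5 kcal/mol at B3LYP/6-31G(d), 14.6 kcal/mol at M06-2X/def2-TZVP, 12.3 kcal/mol at ωB97X-D/def2-SVP and 14.4 kcal/mol at ωB97M-V/def2-TZVP. I take each shift in turn against the geometry's own level. From B3LYP-D3(BJ)/def2-SVP to B3LYP/6-31G(d)//B3LYP-D3(BJ)/def2-SVP the barrier, counted from the separated molecules, rises by 10.3 kcal/mol; both barriers are in electronic energy in the gas phase. From B3LYP-D3(BJ)/def2-SVP to M06-2X/def2-TZVP//B3LYP-D3(BJ)/def2-SVP the barrier, counted from the separated molecules, rises by 8.4 kcal/mol; both barriers are in electronic energy in the gas phase. From B3LYP-D3(BJ)/def2-SVP to ωB97X-D/def2-SVP//B3LYP-D3(BJ)/def2-SVP the barrier, counted from the separated molecules, rises by 6.1 kcal/mol; both barriers are in electronic energy in the gas phase.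

That leaves the place where the step leads. I note a reaction energy that comes to -30.9 kcal/mol in electronic energy between the minima at the two ends of the path at B3LYP-D3(BJ)/def2-SVP in the gas phase. I finish with a reaction energy that comes to -33.9 kcal/mol in electronic energy between the minima at the two ends of the path at ωB97M-V/def2-TZVP//B3LYP-D3(BJ)/def2-SVP in the gas phase.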